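Three rings mark `c1cc(/C=C2\SC(=O)N([CH2:6][C:7]([NH:4][c:3]3cccc[c:1]3CC)=[O:5])C2=O)ccc1O`, case A: a benzene ring, a five-membered ring of sulfur, nitrogen and three carbons, and a phenol ring. The benzene ring carries an ethyl group on C1, and its neighbour C3 holds N4; from N4 the chain runs through the carbonyl carbon C7 and the methylene C6 to the nitrogen of the five-membered ring, which bears two carbonyl groups and reaches the phenol ring through a carbon-carbon double bond. Two rings share an edge in `O=C(c1[c:14]([NH:8][C:12](=[O:10])[C:13](C)([CH3:11])CO)sc2c1CC(C)(OC2(C)C)C)N`, case B: a thiophene and a six-membered ring of oxygen and five carbons. That oxygen sits between two carbons that each carry two methyl groups. On the thiophene, C14 sits beside sulfur and holds N8, and the next ring carbon holds a primary amide; from N8 the chain runs to the carbonyl carbon C12 and on to C13, which carries the methyl C11, a second methyl and a hydroxymethyl group.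

At each moving part we see the same set: a nitrogen with one hydrogen, one ring carbon and one carbonyl carbon. In each the step is a rotation around the bond from carbon to nitrogen in an N-aryl amide. The sets part company one bond out: C7 meets a methylene while C12 meets a fully substituted carbon, and the ring neighbour of the nitrogen-bearing carbon holds an ethyl group in case A and a primary amide in case B. A neural network potential named OrbMol v2 provided both geometries and energies.

Case A goes on the board first, read from the carbonyl end. At the outset H4 of case A stands on the side of O5, and at the finish C3 does. At the top the torsion angle O5-C7-N4-H4 of case A comes to 72°; it is about 0° at the outset and about -165° at the finish. The torsion O5-C7-N4-C3 of case A reads -58° at the top, against about -165° at the outset and about -10° at the finish. At the top H4 and C3 of case A straddle the carbonyl plane and lean toward O5. C7-N4 of case A is 1.36 Å at the outset, 1.44 Å at the top and 1.36 Å at the finish. The angle sum at N4 of case A moves from 359° through about 340° at the top to 355°. C7-O5 of case A reads 1.20 Å at the top, against 1.21 Å at the outset and 1.21 Å at the finish. C7-C6 of case A is 1.53 Å at the outset, 1.51 Å at the top and 1.53 Å at the finish. C3-N4 of case A turns as well on the way. The departure from flat about C3-N4 of case A reads about 30° at the top, against about 55° at the outset and about 70° at the finish. The scale is gas-phase electronic energy, from the starting minimum. We read a climb of 13.6 kcal/mol to the saddle point for case A. One starting conformer of each molecule was followed. The end minus the start of case A comes to 0.8 kcal/mol, and the two count as level.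

We wipe that corner and turn to the second drawing, read the same way. The side of O10 of case B is held by C14 at the outset and by H8 at the finish. The torsion O10-C12-N8-H8 of case B moves from about 180° through 51° at the top to about 15°. At the top the torsion O10-C12-N8-C14 of case B comes to -82°; it is about 0° at the outset and about -165° at the finish. At the top C14 and H8 of case B straddle the carbonyl plane and lean toward O10. At the top C12-N8 of case B comes to 1.44 Å; it is 1.36 Å at the outset and 1.37 Å at the finish. The angle sum at N8 of case B is 360° at the outset, about 345° at the top and 360° at the finish. C12-O10 of case B is 1.22 Å at the outset, 1.20 Å at the top and 1.22 Å at the finish. The group joined through C14-N8 of case B turns as well, and the group joined through C12-C13 of case B turns as well. The torsion N8-C12-C13-C11 of case B goes from about 60° at the outset to 70° at the top and to about 140° at the finish. We now write down a saddle point 19.8 kcal/mol above the start for case B. Counted from the start, the final form of case B is 15.5 kcal/mol higher. That leaves 4.3 kcal/mol for the reverse step of case B.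

Case A passes over a barrier 6.2 kcal/mol lower than that of case B. We keep both drawings in view. These are different molecules, so a gap in barrier need not come from the axis alone. We add a margin note on our energies. OrbMol v2 was trained to match ωB97M-V in def2-TZVPD. One last note goes beside the paths. A single saddle point was found per molecule, and others may exist.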